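`CC(C)(C)/[CH:8]=[CH:5]/[CH:2]=[CH2:1].N#C[C:6]#[CH:7]>>CC(C)(C)[C@@H:8]1[CH:5]=[CH:2][CH2:1][CH:7]=[C:6]1C#N`

`CC/[CH:8]=[CH:5]/[CH:2]=[CH2:1].N#C[C:6]#[CH:7]>>CC[C@@H:8]1[CH:5]=[CH:2][CH2:1][CH:7]=[C:6]1C#N`

Read from left to right, both reactions drawn here are of one class: each is a Diels-Alder reaction with an alkyne as the dienophile.

The single change between the two structures is the group on C8: the tert-butyl member carries a tert-butyl group there, the ethyl member an ethyl group. Everything else in the drawings is shared. In each member the diene is an open chain whose four-carbon backbone runs C1, C2, C5, C8, with C1 a terminal methylene carbon and C8 the opposite end. Its partner is the same in both: a terminal alkyne with a hydrogen on C7 and a cyano group on C6. Two bonds form in each reaction: C1-C7 joins one end of the diene to the alkyne carbon that bears hydrogen, and C8-C6 joins the other end to the alkyne carbon that bears the cyano group. No bond breaks outright. C1-C2 drops to a single bond, C5-C8 drops to a single bond, C2-C5 rises to a double bond, and C7-C6 drops to a double bond. The changed group stands directly on a reacting atom, C8, which gains a bond to C6. Each product is a six-membered carbon ring, in the order C8, C5, C2, C1, C7, C6. C1 is its methylene carbon, and C8 bears one hydrogen and the tert-butyl or ethyl group, next to C6 with its cyano group.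

The kind of energy and the medium stay the same throughout: electronic energy, in the gas phase; for either member a barrier is the height above the separated molecules; no structure is optimised anew for either level: the geometries are those of B3LYP-D3(BJ)/def2-SVP; which barrier is the lower is said only for gaps over 1.0 kcal/mol. At M06-2X/def2-TZVP one finds a barrier of 20.1 kcal/mol for the tert-butyl member and of 17.6 kcal/mol for the ethyl member, a gap of 2.5 kcal/mol with the ethyl member as the lower. The tert-butyl member's barrier stands at 20.7 kcal/mol and the ethyl member's at 18.4 kcal/mol at ωB97M-V/def2-TZVP; the gap is 2.3 kcal/mol, and the lower barrier is the ethyl member's. Set against M06-2X/def2-TZVP, ωB97M-V/def2-TZVP moves the tert-butyl member's barrier by +0.6 kcal/mol and the ethyl member's by +0.8 kcal/mol; with its sign, as the ethyl member's barrier less the tert-butyl member's, the gap reads -2.5 kcal/mol and then -2.3 kcal/mol: a move of 0.2 kcal/mol. Among 248 counted pairs that 278 reactions of the class form, 0.4 kcal/mol is the median size of a barrier's move and 0.2 kcal/mol that of a gap's; eight of ten gaps move by 0.4 kcal/mol or less; where the gap is called at M06-2X/def2-TZVP, in 150 pairs, the order holds at ωB97M-V/def2-TZVP in 142, turns in none and is too close to call in 8; this pair is one of those counted. If a further pair of this class is in question, the gap at ωB97M-V/def2-TZVP is estimated as the gap at M06-2X/def2-TZVP, plus or minus 0.4 kcal/mol in eight cases of ten; the barriers themselves move at least twice as far: 0.4 kcal/mol in the median against 0.2 kcal/mol; these numbers leave aside how near either level comes to the truth. For this pair the gap's move is 0.2 kcal/mol: within the 0.4 kcal/mol that covers eight cases of ten; the ethyl member has the lower barrier at M06-2X/def2-TZVP and at ωB97M-V/def2-TZVP alike: the order holds.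

How often such an estimate holds was counted on some computed cases of the class; for further cases it may hold less often.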